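`FC(F)(F)/[C:8]([CH:9]=[CH2:5])=[CH:6]\COC/[CH:7]=[CH:2]/F`

In the reactant, a trifluoromethyl group sits on C8, an inner carbon of the chain that runs C5, C9, C8, C6, and C5 is a methylene end. A fluorine sits on C2, at the far end of the double bond C2-C7. A three-atom link of methylene, ether oxygen and methylene joins C6 to C7. The step as drawn is `FC(F)(F)/[C:8]([CH:9]=[CH2:5])=[CH:6]\COC/[CH:7]=[CH:2]/F>>FC(F)(F)[C:8]1=[CH:9][CH2:5][C@@H:2](F)[C@@H:7]2COC[C@@H:6]12`. As drawn, from left to right, this step is an intramolecular Diels-Alder reaction. Two bonds form, C5-C2 and C6-C7. C9-C8 rises to a double bond, while C5-C9, C8-C6 and C2-C7 each drop to a single bond. The drawn product holds a six-membered carbon ring fused to a five-membered ring that contains the ether oxygen. The path followed here has a trans ring fusion at its saddle point.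

The forecaster reasoned that the trifluoromethyl group would draw density out of the diene. It reasoned that a single fluorine would leave the dienophile unactivated. The forecaster judged this pairing to be poor and expected the mismatch to push the barrier up. The tether should offset part of that by holding the partners near each other. The forecaster reasoned that C6 would be the more electrophilic diene end and that C7 would be the dienophile carbon of higher density. The tether should also pull these two atoms towards each other, so C6-C7 should change before C5-C2. The forecaster expected both bonds to form in one stage with no intermediate. It expected a central transition state, roughly midway along the way.

The setting, unless another is named: electronic energy, B3LYP-D3(BJ)/def2-SVP, the gas phase, with a barrier measured from the minimum at the reactant end of the path. The bond orders are of Wiberg's kind, in the IAO basis. The bonds to watch on the climb are C5-C2 and C6-C7: once 3% of the stretch of the path in which the bonds change lies behind, the electronic energy at B3LYP-D3(BJ)/def2-SVP in the gas phase has come to 11.8 kcal/mol above the minimum at the reactant end of the path; C5-C2 measures 2.79 Å (bond order 0.05), C6-C7 measures 2.54 Å (0.07). Where does the transition state lie? The transition state is reached at 42% of the stretch of the path in which the bonds change. The same pair of atoms, C5 with C2 and C6 with C7, comes next: once 42% of the stretch of the path in which the bonds change lies behind, the electronic energy at B3LYP-D3(BJ)/def2-SVP in the gas phase has come to 19.8 kcal/mol above the minimum at the reactant end of the path; C5-C2 measures 2.36 Å (bond order 0.31), C6-C7 measures 2.16 Å (0.35). For this saddle point the calculation gives a 24.1 kcal/mol barrier at ωB97M-V/def2-TZVP//B3LYP-D3(BJ)/def2-SVP in the gas phase, in electronic energy, above the minimum at the reactant end of the path. Beside it stands a 19.8 kcal/mol barrier at B3LYP-D3(BJ)/def2-SVP in the gas phase, in electronic energy, above the minimum at the reactant end of the path. The blind forecast of 29.0 kcal/mol for the barrier in electronic energy above the minimum at the reactant end of the path at B3LYP-D3(BJ)/def2-SVP in the gas phase was 9.2 kcal/mol too high. As for the place of the saddle point, the blind forecast that the transition state would be central does not hold: the two forming bonds have made 33% of their change in bond order at the transition state, on average: by that measure (under 40% early, over 60% late) it is early; where it lies on the way, in per cent of the stretch, is another measure. And do the two bonds change together or one after the other? The blind forecast that C6-C7 would change before C5-C2 along the path stays open: the calculation does not settle it. C5-C2 reaches half of its change at 55% of the stretch of the path in which the bonds change, and C6-C7 reaches half of its change at 52% of that stretch. Concerning the course of the path, the blind forecast that the path would run in one stage holds: along the path the bonds change in one stage. The path goes on beyond the point at 42% of the stretch of the path in which the bonds change: the energy there is still 61.9 kcal/mol above the minimum at the product end of the path. The step has a reaction energy of -42.1 kcal/mol at B3LYP-D3(BJ)/def2-SVP in the gas phase, in electronic energy, between the minima at the two ends of the path.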